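Take a look with me at the reaction as drawn: `C[C:1]1(C)[C:7](=O)[CH:2]=[C:9]1c1ccco1>>C[C:1](C)=[C:9](c1ccco1)[CH:2]=[C:7]=O`. What sits on the reacting atoms? C1 is a ring carbon that carries two methyl groups and no hydrogen. Its neighbour C7 is the carbonyl carbon, bonded to C1, to C2 and to its oxygen. C2 bears one hydrogen and is joined by a double bond to C9. C9 carries a furan ring, attached through the furan carbon next to the furan oxygen. C9 is also bonded to C1, and that bond completes the ring. Count the ring atoms of the reactant and you reach four: C1, C7, C2 and C9. You are looking at a cyclobutenone.

Now turn to the right-hand side. What has become of the ring? It is gone, and you have an open chain of four carbons. C1 stands at one end with its two methyl groups, doubly bonded to C9. C9 keeps the furan ring and is singly bonded to C2. C2 keeps its hydrogen and is doubly bonded to C7, and C7 keeps its oxygen, so that end of the chain is a ketene.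

Which bonds must change? Go through the two drawings atom by atom and you find one bond lost outright, the one between the carbonyl carbon and the carbon with the two methyl groups. No bond forms, and one molecule gives one molecule. The furan ring and the methyl groups are the same on both sides.

Each number in a solvent rests on single points at the gas-phase geometries, in electronic energy at B3LYP-D3(BJ)/def2-SVP, and is set against the gas phase; the barrier is counted from the minimum at the reactant end of the path; up to 0.5 kcal/mol counts as about the same. For this ring opening the calculation finds a barrier of 28.2 kcal/mol in the gas phase. The conductor-like model raises the barrier by 2.0 kcal/mol in acetonitrile and raises it by 1.1 kcal/mol in toluene. SMD raises the barrier by 1.9 kcal/mol in acetonitrile and raises it by 1.1 kcal/mol in toluene. For each solvent the two continuum models, the conductor-like one and SMD, give barriers within 0.5 kcal/mol of each other. Charges are IAO charges. The labelled atoms are C1 with its two methyl groups, the carbonyl carbon C7, C2 with its hydrogen and C9 with the furan ring, and at them C7-C1 breaks, C7-C2 rises to a double bond, C9-C1 rises to a double bond and C2-C9 drops to a single bond. At the transition state the labelled atoms bear 0.12 e more charge, signs aside, than at the reactant end of the path. In every 100 steps computed alike whose labelled atoms bear over 0.10 e more charge, signs aside, at the transition state, acetonitrile in the conductor-like model lowers the barrier in 64, raises it in 15 and leaves it about the same in 21: this step belongs to the 15 with the higher barrier; in SMD acetonitrile raises this step's barrier.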